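`C[Si](C)(C)[N:6]=[N+:7]=[N-:9].C1[CH:4]=[CH:1]1`

Let us put the bonds on the board. N6-C4 forms and N9-C1 forms; those are the only bonds made, and as drawn none is broken outright. The partners are the silyl azide `C[Si](C)(C)[N:6]=[N+:7]=[N-:9]` and cyclopropene `C1[CH:4]=[CH:1]1`. N6 is the nitrogen that carries the trimethylsilyl group, N9 is the terminal nitrogen with the formal negative charge, and N7, formally positive, lies between them. C4 and C1 are the two alkene carbons of the three-membered ring.

Now we follow the electrons through the drawing. C4-C1 drops to a single bond. N6-N7 drops to a single bond as well. What we end with is `C[Si](C)(C)[N:6]1[N:7]=[N:9][C@@H:1]2C[C@H:4]12`, a bicycle in which the cyclopropane shares its C4-C1 edge with the new heterocycle, and both formal charges of the azide are gone.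

At the saddle point the reacting atoms N6, N7, N9, C1 and C4 form a ring of five atoms. We locate that saddle point, and the minima on both sides of it, by optimisation at B3LYP-D3(BJ)/def2-SVP; any other level we bring in is a single point on those structures.

What is open, then? How high does the saddle point lie above azide and cyclopropene? And how far does that number differ once we name another level?

We fix our convention before any energy goes on the board: the level is B3LYP-D3(BJ)/def2-SVP in the gas phase and the energies are given in electronic energy, unless something else is named; a barrier is counted from the separated molecules.

For the climb itself, the optimisation's own level returns a barrier in electronic energy above the separated molecules at B3LYP-D3(BJ)/def2-SVP in the gas phase that comes to 10.8 kcal/mol. The other side of the step comes out as a -47.7 kcal/mol reaction energy in electronic energy between the separate, relaxed molecules of the two sides at B3LYP-D3(BJ)/def2-SVP in the gas phase.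

Next on our list is the B3LYP single point. There we find a barrier in electronic energy above the separated molecules at B3LYP/6-31G(d)//B3LYP-D3(BJ)/def2-SVP in the gas phase that comes to 16.6 kcal/mol, along with a -43.6 kcal/mol reaction energy in electronic energy between the separate, relaxed molecules of the two sides at B3LYP/6-31G(d)//B3LYP-D3(BJ)/def2-SVP in the gas phase. As for the shift, going from B3LYP-D3(BJ)/def2-SVP to B3LYP/6-31G(d)//B3LYP-D3(BJ)/def2-SVP, in electronic energy in the gas phase, raises the barrier, counted from the separated molecules, by 5.7 kcal/mol.

Then we turn to the M06-2X single point. Here the calculation has a barrier in electronic energy above the separated molecules at M06-2X/6-31G(d)//B3LYP-D3(BJ)/def2-SVP in the gas phase that comes to 13.6 kcal/mol, and beside it a -54.3 kcal/mol reaction energy in electronic energy between the separate, relaxed molecules of the two sides at M06-2X/6-31G(d)//B3LYP-D3(BJ)/def2-SVP in the gas phase. Set against the optimisation's own level, going from B3LYP-D3(BJ)/def2-SVP to M06-2X/6-31G(d)//B3LYP-D3(BJ)/def2-SVP, in electronic energy in the gas phase, raises the barrier, counted from the separated molecules, by 2.8 kcal/mol.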